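`N/C(c1ccc(cc1)Cc1nc2cc(C(C)(C(=O)[N:3]3[CH2:6][C@H:5]([CH3:1])[CH2:4][CH2:2][CH2:7]3)C)ccc2n(c1=O)C)=N\[H]`

On the ring nitrogen sits an acyl group whose carbonyl carbon joins a quaternary carbon holding a pair of methyl groups and the benzo ring of a methylated quinoxalinone, and on C5 sits the methyl group C1. Farther out, a methylene links that quinoxalinone to a benzene ring bearing an amidine. Here is the whole molecule: `N/C(c1ccc(cc1)Cc1nc2cc(C(C)(C(=O)[N:3]3[CH2:6][C@H:5]([CH3:1])[CH2:4][CH2:2][CH2:7]3)C)ccc2n(c1=O)C)=N\[H]`. The moving part is the piperidine ring, read round as C5-C6-N3-C7-C2-C4. What happens here is a piperidine ring moving out of its chair. In the chair, C1 on C5 is equatorial. The bonds stay the same from start to end, and one drawing serves for both. The origin of both geometries and energies is the neural network potential OrbMol v2.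

The forecaster looked at the amide on N3 and reasoned that it held the nitrogen nearly planar and flattened the chair around C6-N3-C7. The torsions about the nitrogen were already partly eclipsed at the start, the forecaster argued, leaving the chair less to lose than a cyclohexane chair. The acyl group pressed on the hydrogens of C6 and C7 at both ends of the motion, and the forecaster took that strain to cancel largely, with a twisted form perhaps easing it a little as the ring carbons splayed away. The methyl group C1 pointed away from the amide and looked free of serious contact at the start, and in the twist-boat the forecaster saw it staying pseudo-equatorial, with perhaps a mild gauche or flagpole contact. The distant aryl and heterocyclic groups were set aside, the motion being local. The forecaster therefore placed the barrier a little below that of cyclohexane, the flattened amide end cheapening the transition state and the methyl group adding little.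

Now for the computed path. The potential aims to copy ωB97M-V/def2-TZVPD. From the chair the ring passes to a twist-boat. The measure is gas-phase electronic energy, from the starting form. The step demands a barrier of 9.6 kcal/mol. The barrier comes from a single starting conformer. The second minimum sits 4.6 kcal/mol above the first. The twist-boat then holds its shape behind a return barrier of 5.0 kcal/mol. Follow N3 first, the atom carrying the acyl group. The sum of the three bond angles at N3 moves from about 360° through 360° at the top to about 360°. Then follow the ring as a whole. The total pucker of the ring moves from 0.56 Å through 0.57 Å at the top to 0.76 Å. The other chair lies beyond this step and was left out. Now back to the forecast. The guess of 10.2 kcal/mol for the barrier ended up 0.6 kcal/mol too high. For end minus start the guess, 4.6 kcal/mol, equals what was computed.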